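Which bonds must be made and broken in the step `O=[C:6]=[CH:9]Cl.CO[C:4](OC)=[CH2:2]>>CO[C:4]1(OC)[C:6](=O)[C@H:9](Cl)[CH2:2]1`, what sits at the reacting atoms, and what does the calculation give for its barrier?

The step drawn here, read from left to right, is a [2+2] cycloaddition of a ketene with an alkene to a cyclobutanone.

C9-C2 forms and C6-C4 forms, and these are the two new bonds of the step. C9-C6 drops to a single bond, and C4-C2 drops to a single bond. The ketene `O=[C:6]=[CH:9]Cl` is chloroketene: C6 is its central carbon, doubly bound to oxygen on one side and to C9 on the other, and C9 carries one hydrogen and one chlorine. The alkene `[CH2:2]=[C:4](OC)OC` has two different ends: C2 is a methylene end with two hydrogens, and C4 carries two methoxy groups, each attached through its oxygen. In the product `CO[C:4]1(OC)[CH2:2][C@@H:9](Cl)[C:6]1=O`, the four carbons make up a four-membered ring in the sequence C4, C6, C9, C2. C6 is the carbonyl carbon of that ring. C9 is the one stereocentre of the product, and it is drawn with a defined configuration.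

The zero of every barrier is the separated molecules; barriers are told in electronic energy, at B3LYP-D3(BJ)/def2-SVP; the geometries are those optimised in the gas phase, and a solvent model enters by single-point energies on them. For this step the calculation gives a barrier of 19.4 kcal/mol in the gas phase and of 18.5 kcal/mol in a conductor-like polarizable continuum model of toluene: the change of medium shifts the barrier by -0.9 kcal/mol. Across the 79 steps counted in this class, a median shift of -1.7 kcal/mol is found, and a span of -3.1 kcal/mol to -0.9 kcal/mol for eight of ten; this step is one of the counted; it lies at the upper edge of that span. If a further step of this class is in question, the estimate of the barrier in the conductor-like model of toluene is the value in the gas phase less 1.7 kcal/mol; the margin that goes with the estimate is 1.4 kcal/mol, the span's greatest distance from the median; that margin is on the change of medium alone; the margin of this class is larger than half of its median shift (1.4 kcal/mol against 1.7 kcal/mol): in eight of ten counted steps the barrier shifts the same way, by -3.1 kcal/mol at one end and -0.9 kcal/mol at the other. For the step at hand, 19.4 kcal/mol less 1.7 kcal/mol gives 17.7 kcal/mol; the barrier computed in the conductor-like model of toluene is 18.5 kcal/mol; the two lie 0.8 kcal/mol apart, inside the margin; had nothing been taken off, 0.9 kcal/mol would lie between the two.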